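How far along its path does the saddle point of this step lie, and where does that place the step among the others of its class? At the reactant end of the path, before any bond has started to change, the molecule is a benzene ring carrying two groups on neighbouring carbons, `[C-]#[N+]c1ccccc1C=O`, and the reaction as drawn, with its reacting atoms labelled, is `O=Cc1cccc[c:1]1[N+:8]#[C-:7]>>O=Cc1cccc[c:1]1[C:7]#[N:8]`. The step drawn here, read from left to right, is a rearrangement of an isocyanide to a nitrile.

The benzene ring has six carbon atoms. In the labelled reactant, C1 is the ring carbon that carries the isocyano group. That group is a chain of two atoms: N8 is bonded to C1 and to C7, and C7 is the terminal carbon, bonded to N8 alone. N8 and C7 are joined by a triple bond, and the drawing gives N8 a formal positive charge and C7 a formal negative charge. C7 carries no hydrogen. The ring carbon next to C1 on one side carries the aldehyde group, a carbon with one hydrogen and a double bond to oxygen. The ring carbon next to C1 on the other side carries a hydrogen, as do the three ring carbons beyond it.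

Two bonds change in this step. C1-C7 forms, and C1-N8 breaks. Both of these bonds are bonds of C1. At the product end, C7 is bonded to C1 and to N8, and N8 is the terminal atom, bonded to C7 alone. This pair of atoms is now a cyano group, still joined by a triple bond, and the product as drawn carries no formal charges. C1 holds the pair through N8 in the reactant and through C7 in the product. The aldehyde group, the ring and its hydrogens are drawn alike at both ends, so the aldehyde group stands next to C1 in both molecules. No atom enters or leaves, and reactant and product are isomers. The step therefore has three reacting atoms, C1, C7 and N8, and two bonds to trace from the saddle point down to both ends of the path.

Energies are electronic, at B3LYP-D3(BJ)/def2-SVP in the gas phase, counted from the minimum at the reactant end of the path; how far a bond has come means the share made of its change in Wiberg bond order between the path's two ends. The barrier comes to 42.3 kcal/mol, the reaction energy to -19.3 kcal/mol. At the saddle point C1-C7 measures 1.65 Å (bond order 0.67) and C1-N8 measures 1.76 Å (bond order 0.47). 59%: so far, on the mean, the two forming and breaking bonds have come at the saddle point; over 195 steps of the class, computed alike, the median is 61%, and the middle eight tenths run from 53% to 62%: this step lies inside that span. Three classes, computed alike and ordered by their median reaction energies, each with that median and, behind it, the median of how far the bonds have come at its saddle points: 222 steps of the kind a diimide reduction of an alkene: -71.4 kcal/mol, 21%; this step's own class, 195 steps: -19.3 kcal/mol, 61%; 46 steps of the kind a 1,3-shift of a silyl group from nitrogen to oxygen: +9.2 kcal/mol, 51%. In this step's class the bonds have come within 8 points of the class's median in eight of ten or more of the steps: so much to allow for on a next step of the class.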